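The question is how high the barrier of the step below stands, how long its two breaking bonds are at the transition state, and where on the path that transition state lies. The forecaster could see the structures, the bonds that change, the level and the medium; it could see no number of the calculation. The step as drawn is `C=CC[C@@H]1C[C@H:5]2[CH:3]=[C:7](C(=O)OC)[C@@H:6]1[O:4][C:9]2=O>>C=CC[C@@H]1C[CH:5]=[CH:3][C:7](C(=O)OC)=[CH:6]1.O=[C:9]=[O:4]`.

The step drawn here, read from left to right, is a retro-Diels-Alder loss of carbon dioxide from the bicyclic adduct of a 2-pyrone and an alkene.

In the reactant, a six-membered carbon ring carries a bridge that runs from C6 through O4 and C9 to C5. C9 also bears a carbonyl oxygen. Inside the ring, C3 and C7 are joined by a double bond, and C7 bears the ester group. The allyl chain stands on the ring carbon bonded to C6. Two bonds break, C5-C9 and C6-O4, and carbon dioxide leaves with C9 and O4. O4-C9 rises to a double bond in that small molecule. In the ring that remains, C5-C3 and C7-C6 rise to double bonds, while C3-C7 drops to a single bond.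

The forecaster pictured both bridge bonds breaking in a single event, with no intermediate on the way. The forecaster argued that O4 already carried a carbonyl neighbour that would become the second oxygen of carbon dioxide, and it expected this to aid the cleavage of C6-O4. That bond should therefore be stretched further at the transition state than the carbon-carbon bond C5-C9. The transition state itself was expected to be central, with both bridge bonds lengthened. For the barrier, the forecaster expected the ester group on C7 to conjugate with the developing double bonds and to ease the climb. It assumed that the allyl chain would stay remote from the change. The forecaster inferred its barrier from lactones of this class with the ester assisting.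

Now to the calculation. On the energies, unless something else is named, an energy here is an electronic energy at PBE0-D3(BJ)/def2-TZVP on geometries from B3LYP-D3(BJ)/def2-SVP in the gas phase, and a barrier is counted from the minimum at the reactant end of the path. How far apart do the two ends of the path lie? The balance of the step is a reaction energy in electronic energy between the minima at the two ends of the path at PBE0-D3(BJ)/def2-TZVP//B3LYP-D3(BJ)/def2-SVP in the gas phase that comes to -2.4 kcal/mol. And how high is the climb between them? The calculation arrives at a 36.1 kcal/mol barrier in electronic energy above the minimum at the reactant end of the path at PBE0-D3(BJ)/def2-TZVP//B3LYP-D3(BJ)/def2-SVP in the gas phase. The blind forecast of 30.0 kcal/mol for the barrier in electronic energy above the minimum at the reactant end of the path at PBE0-D3(BJ)/def2-TZVP//B3LYP-D3(BJ)/def2-SVP in the gas phase was 6.1 kcal/mol too low.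

The saddle point on this path has a single imaginary frequency of 529i cm-1. What of the two bridge bonds there? The carbon-carbon bridge bond starts from a C5-C9 distance of 1.53 Å at the reactant end of the path and reaches a C5-C9 distance of 1.83 Å at the transition state. The forecast of 2.10 Å for C5-C9 was 0.27 Å too long. The carbon-oxygen bridge bond starts from a C6-O4 distance of 1.45 Å at the reactant end of the path and reaches a C6-O4 distance of 2.16 Å at the transition state. The forecast of 2.20 Å for C6-O4 was 0.04 Å too long, which counts as a hit.

The bond orders are of Wiberg's kind, in the IAO basis and the charges are IAO charges, at B3LYP-D3(BJ)/def2-SVP. How far have the bonds come at the saddle point? The optimised structure has a C5-C9 bond order of 0.55 at the transition state and a C6-O4 bond order of 0.27. Around the ring it has a C5-C3 bond order of 1.31, a C7-C6 bond order of 1.38 and a C3-C7 bond order of 1.37. The departing carbon dioxide unit has an O4-C9 bond order of 1.52. Measured against the whole change, C5-C9 stands at 41% of its change in bond order, and C6-O4 stands at 70% of its change in bond order. In the imaginary mode the picture is this pair: C5-C9 makes up 69% of the stretching of the two breaking bonds in the imaginary mode, and C6-O4 makes up 31% of the stretching of the two breaking bonds in the imaginary mode. Along the path the bonds change in one stage, and along the path C5-C9 lags behind C6-O4. The two breaking bonds have made 56% of their change in bond order on average at the transition state. The blind forecast that the transition state would be central holds: the transition state is central.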